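Every bond stays in place on both sides of this step, and each atom keeps its neighbours, which is the ground for your question of what this ring pays on its way out of the chair. Here is the molecule: `c1(C)[c:8]([CH:6]2[CH2:1][CH2:5][N:2]([CH2:3]CN3C(=O)NCC3)[CH2:7][CH2:4]2)c2c(cccc2)n1-c1ccc(cc1)F`. No bond forms or breaks: this is a piperidine ring leaving its chair. Read the moving part off the drawing: the ring runs C1-C5-N2-C7-C4-C6 and closes through the bond C6-C1, with nitrogen at N2. N2 carries, through C3, a chain ending in a cyclic urea, and C6 carries, through C8, an indole with a methyl group and a fluorophenyl ring. C3 on N2 is axial and C8 on C6 is equatorial in the starting chair. Whether this chair is the lower of the two was not computed. Energies and structures come from a neural network potential, OrbMol v2.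

The forecaster began with a plain saturated ring going from chair to twist-boat, and counted nitrogen at N2 as a mild help, since the bonds at nitrogen have fewer eclipsing partners and its lone pair was mistakenly thought to take up no space, though it does have a small steric demand. The forecaster then saw that this start was not the best chair, as the chain at N2 pressed against axial hydrogens on the side of C4 and C1. Part of that strain was thought to ease as the ring flattened and C3 swung outward, which brought both the crest and the end down against this start. The indole was judged to stay pointing outward, paying a small toll as its turning against the ring hydrogens, beside its methyl group, grew tighter. The urea chain seemed too remote to add more than a faint attraction, perhaps by folding toward the ring. The forecaster therefore settled on a barrier just under the parent value and an end somewhat under the parent gap.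

The ring begins as a chair and ends as a twist-boat. Values are gas-phase electronic energy, measured from the starting minimum, except where stated. The climb from the chair passes through a saddle point 11.9 kcal/mol above the start in electronic energy. The path started from one initial conformer. The guess of 9.5 kcal/mol for the barrier in electronic energy ended up 2.4 kcal/mol too low. Thermal corrections give a free energy barrier of 11.4 kcal/mol at 298 K (Grimme's treatment of low modes). The second minimum sits 6.3 kcal/mol above the first in electronic energy. The guess of 4.5 kcal/mol for the end minus the start in electronic energy ended up 1.8 kcal/mol too low. In free energy at 298 K the end lies at 6.7 kcal/mol against the start. The crest also sets a return barrier of 5.6 kcal/mol in electronic energy. Now follow the ring itself along the path. The total pucker of the ring reads 0.55 Å in the transition structure, against 0.55 Å in the chair and 0.76 Å in the twist-boat. The angle sum at N2 moves from about 335° through 339° at the saddle point to about 335°. N2-C3 turns as well on the way. The potential was built to copy ωB97M-V/def2-TZVPD. Keep the reach of this answer in view, as it covers one path from one chair. Other ways out of this chair, and the other chair, were not computed.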